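How far apart are the two barriers that lead from one hydrogen shift to the two geometries of a new double bond?

Start with the substrate, `[CH2:1]=[CH:4]/[CH:5]=[CH:2]\[C@H:8](C)CCC`. Read along the chain: the methylene end C1, then C4, C5, C2 and C8. The drawn double bonds are C4-C1 and C2-C5. C8 is a stereocentre carrying a methyl group, a propyl group and the hydrogen H8. The second starting structure, `[CH2:1]=[CH:4]/[CH:5]=[CH:2]\[C@@H:8](C)CCC`, has the same connections and the opposite handedness at C8. These are mirror images, and either enantiomer can take the path to either geometry of the new double bond.

The whole change is `CCC[C@@H:8](C)/[CH:2]=[CH:5]\[CH:4]=[CH2:1]>>CCC/[C:8](C)=[CH:2]\[CH:5]=[CH:4]/[CH3:1]`. H8 has to travel from C8 to the other end of the chain. One bond is made and one is broken: H8-C1 forms and H8-C8 breaks. The double bonds shift along the chain with it: C8-C2 rises to a double bond, C5-C4 rises to a double bond, C2-C5 drops to a single bond and C4-C1 drops to a single bond. The methylene end becomes a methyl group, and C8 is no longer a stereocentre.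

Both paths share this list of bonds. They part at the new double bond. The ZZ-alkenes path ends in `[CH3:1]/[CH:4]=[CH:5]\[CH:2]=[C:8](\C)CCC` and the EZ-alkenes path ends in `[CH3:1]/[CH:4]=[CH:5]\[CH:2]=[C:8](/C)CCC`. In these two drawings, the methyl and propyl groups on C8 have traded sides of the C8-C2 double bond.

That leaves three plain questions for anyone choosing between the two geometries. What barrier does each path have? How do the two products compare in energy? And at each transition state, how far has H8 travelled between its old carbon and its new one?

Take the barriers. The level is ωB97M-V/def2-TZVP//B3LYP-D3(BJ)/def2-SVP in the gas phase and the energies are given in electronic energy, unless something else is named; a barrier is counted from the reactant at its lowest located minimum. Counted this way, the barrier in electronic energy above the reactant at its lowest located minimum at ωB97M-V/def2-TZVP//B3LYP-D3(BJ)/def2-SVP in the gas phase on the ZZ-alkenes path, 40.6 kcal/mol, and that on the EZ-alkenes path, 40.3 kcal/mol, are about the same. Written as a single gap, the barrier in electronic energy above the reactant at its lowest located minimum at ωB97M-V/def2-TZVP//B3LYP-D3(BJ)/def2-SVP in the gas phase of the EZ-alkenes path and that of the ZZ-alkenes path lie 0.3 kcal/mol apart, which counts as about the same. As for a verdict between the two geometries, the EZ-alkenes path and the ZZ-alkenes path lie too close to name a winner.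

Now turn to the products, the other end of each path. In the calculation, the reaction energy in electronic energy between the separate, relaxed molecules of the two sides at ωB97M-V/def2-TZVP//B3LYP-D3(BJ)/def2-SVP in the gas phase on the ZZ-alkenes path, -3.1 kcal/mol, and that on the EZ-alkenes path, -3.2 kcal/mol, are about the same.

Next comes the moving hydrogen itself, and for that we need a yardstick for how far a bond has changed: the bond orders are of Wiberg's kind, in the IAO basis, at B3LYP-D3(BJ)/def2-SVP. Which of the two bonds to H8 has come further at the top of the ZZ-alkenes path? At the ZZ-alkenes transition state, H8-C8 and H8-C1 are about equally far along. And on the EZ-alkenes path? At the EZ-alkenes transition state, H8-C8 and H8-C1 are about equally far along. Where does each saddle point stand on the way from reactant to product? In the optimised structures, the transition state is central in both paths. Placing the two transition states side by side, the two paths are about the same in the mean share of their change in bond order that the two forming and breaking bonds have made, the share of its change in bond order that H8-C1 has made, the share of its change in bond order that H8-C8 has made and the synchronicity, all at the transition state.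

For a second reading of those two transition states, the barrier in electronic energy above the reactant at its lowest located minimum at B3LYP-D3(BJ)/def2-SVP in the gas phase on the ZZ-alkenes path, 36.8 kcal/mol, and that on the EZ-alkenes path, 36.5 kcal/mol, are about the same.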